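For `[N-:9]=[N+:3]=[O:6].COC(=O)C1=CC(=O)[CH:8]=[CH:7]C1=O>>COC(=O)C1=CC(=O)[C@@H:8]2[N:9]=[N:3][O:6][C@@H:7]2C1=O`, what barrier do two kinds of calculation on one set of geometries give, where does the step stand among the steps of its class, and what is to be allowed for on a next step of that class?

In `COC(=O)C1=CC(=O)[CH:8]=[CH:7]C1=O`, C7 and C8 are joined by a double bond within a six-membered ring; each carries one hydrogen and is bonded to a ketone carbonyl carbon. The carbonyl carbon on C7 is bonded to the ring carbon that bears the methyl ester group. That carbon is doubly bonded to the last ring carbon with a hydrogen, which is bonded to the carbonyl carbon on C8. In `[N-:9]=[N+:3]=[O:6]`, the chain of three atoms runs N9, N3, O6: N9 at one end carries the formal negative charge, the middle atom N3 carries the formal positive charge, and O6 at the other end is doubly bonded to N3.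

The step drawn here, read from left to right, is a 1,3-dipolar cycloaddition of nitrous oxide to an alkene.

The two ends of the chain bond to the two carbons of the ring double bond: the O6-C7 bond forms, and the N9-C8 bond forms in the same step. C7-C8 drops to a single bond, and O6-N3 drops to a single bond. N9 and N3 are joined by a double bond in both drawn structures. The ester group, both ketone carbonyl groups and the other ring double bond stay as drawn. New in `COC(=O)C1=CC(=O)[C@@H:8]2[N:9]=[N:3][O:6][C@@H:7]2C1=O` is a five-membered ring of C7, C8, N9, N3 and O6, fused to the six-membered ring along C7-C8 and free of formal charges; C7 now bears O6, C8 now bears N9, and each is drawn as a stereocentre with its hydrogen.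

The geometries come from B3LYP-D3(BJ)/def2-SVP; the barriers, electronic energies in the gas phase, count from the separated molecules. 31.2 kcal/mol at B3LYP/def2-SVP, 25.7 kcal/mol at B3LYP-D3(BJ)/def2-SVP: this step's barrier moves by -5.5 kcal/mol between the two. Among the 75 steps of its class computed alike the median move is -5.7 kcal/mol; between -6.5 kcal/mol and -4.7 kcal/mol lie eight of ten: this step lies inside that span. The barrier at B3LYP/def2-SVP with the class's median added came within 1.0 kcal/mol of the barrier at B3LYP-D3(BJ)/def2-SVP in eight of ten or more of these steps: allow for as much on a next step of the class. For this step the sum is 25.5 kcal/mol and the barrier at B3LYP-D3(BJ)/def2-SVP 25.7 kcal/mol: 0.2 kcal/mol apart, within the allowance.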